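Notes to self, groups on the reacting atoms before anything else, read off `O=C(c1cccc([C:8]#[N+:4][S-:3])c1)C(F)(F)F.Cl[C:1]#[CH:7]>>O=C(c1cccc(-[c:8]2[n:4][s:3][cH:7][c:1]2Cl)c1)C(F)(F)F`. C8 carries the aryl ring, and that ring has a trifluoroacetyl group meta to C8. N4 sits between C8 and S3, with S3 at the end of the chain. On the alkyne, C1 carries the chlorine and C7 the hydrogen. In the drawn product C8-C1 is a new bond and S3-C7 is a new bond, so a ring closes through C8, N4, S3, C7 and C1, with the chlorine on C1 and the aryl ring on C8.

The step drawn here, read from left to right, is a 1,3-dipolar cycloaddition of a nitrile sulfide to an alkyne.

The saddle point and the minima on both sides were optimised at B3LYP-D3(BJ)/def2-SVP, and each other level in these notes is a single point on those structures. Open questions: how high does the saddle point stand above the separated molecules, and how far does that number differ from level to level? What does the reaction energy come to at each level?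

What follows is electronic energy at B3LYP-D3(BJ)/def2-SVP in the gas phase wherever nothing else is named, with each barrier counted from the separated molecules. The calculation finds a barrier in electronic energy above the separated molecules at B3LYP-D3(BJ)/def2-SVP in the gas phase that comes to 7.6 kcal/mol. For the step as a whole it has a reaction energy in electronic energy between the separate, relaxed molecules of the two sides at B3LYP-D3(BJ)/def2-SVP in the gas phase that comes to -86.0 kcal/mol.

What happens with the dispersion term taken away? That level has a barrier in electronic energy above the separated molecules at B3LYP/def2-SVP//B3LYP-D3(BJ)/def2-SVP in the gas phase that comes to 15.7 kcal/mol. At B3LYP-D3(BJ)/def2-SVP, in electronic energy, the D3(BJ) dispersion term lowers the barrier, counted from the separated molecules, by 8.1 kcal/mol. Beside it stands a reaction energy in electronic energy between the separate, relaxed molecules of the two sides at B3LYP/def2-SVP//B3LYP-D3(BJ)/def2-SVP in the gas phase that comes to -77.5 kcal/mol.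

Next question: what does another basis set give, still with no dispersion term? The answer is a barrier in electronic energy above the separated molecules at B3LYP/6-31G(d)//B3LYP-D3(BJ)/def2-SVP in the gas phase that comes to 15.7 kcal/mol. Going from B3LYP-D3(BJ)/def2-SVP to B3LYP/6-31G(d)//B3LYP-D3(BJ)/def2-SVP, in electronic energy in the gas phase, raises the barrier, counted from the separated molecules, by 8.1 kcal/mol. The step there carries a reaction energy in electronic energy between the separate, relaxed molecules of the two sides at B3LYP/6-31G(d)//B3LYP-D3(BJ)/def2-SVP in the gas phase that comes to -79.3 kcal/mol.

Now the dispersion term goes back on, with a third basis set. This gives a barrier in electronic energy above the separated molecules at B3LYP-D3(BJ)/def2-TZVP//B3LYP-D3(BJ)/def2-SVP in the gas phase that comes to 10.0 kcal/mol. Going from B3LYP-D3(BJ)/def2-SVP to B3LYP-D3(BJ)/def2-TZVP//B3LYP-D3(BJ)/def2-SVP, in electronic energy in the gas phase, raises the barrier, counted from the separated molecules, by 2.4 kcal/mol. The other end of the step comes with a reaction energy in electronic energy between the separate, relaxed molecules of the two sides at B3LYP-D3(BJ)/def2-TZVP//B3LYP-D3(BJ)/def2-SVP in the gas phase that comes to -83.5 kcal/mol.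

Last, a different functional on that same basis set. Here the saddle point has a barrier in electronic energy above the separated molecules at M06-2X/def2-TZVP//B3LYP-D3(BJ)/def2-SVP in the gas phase that comes to 13.7 kcal/mol. Going from B3LYP-D3(BJ)/def2-SVP to M06-2X/def2-TZVP//B3LYP-D3(BJ)/def2-SVP, in electronic energy in the gas phase, raises the barrier, counted from the separated molecules, by 6.1 kcal/mol. The step closes with a reaction energy in electronic energy between the separate, relaxed molecules of the two sides at M06-2X/def2-TZVP//B3LYP-D3(BJ)/def2-SVP in the gas phase that comes to -85.6 kcal/mol.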